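Two bonds have to be made in `CC(=O)/[CH:3]=[N+:7](/C)[O-:4].N#CC[N:6]=[CH2:8]>>CC(=O)[C@@H:3]1[N:7](C)[O:4][CH2:8][N:6]1CC#N`: C3-N6 and O4-C8. The step drawn here, read from left to right, is a 1,3-dipolar cycloaddition of a nitrone to an imine. No bond has to be cut outright: C3-N7 drops to a single bond, and N6-C8 drops to a single bond. The formal charges on N7 and O4 are gone in the product. The acetyl group stays on C3, the methyl group on N7 and the cyanomethyl group on N6, and the new ring runs through C3, N7, O4, C8 and N6, five atoms in all. The saddle point between these structures has the endo shape, with the acetyl carbonyl group s-cis to the reacting C3-N7 double bond.

How high is the barrier of this step? And which number deserves that name, once the kind of energy and the starting point of the count are open to choice? Each value below belongs to one and the same saddle point.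

The setting, unless another is named: electronic energy, ωB97M-V/def2-TZVP//B3LYP-D3(BJ)/def2-SVP, the gas phase, with a barrier measured from the separated molecules. As bare electronic energy, the step has a barrier that comes to 10.3 kcal/mol above the separated molecules, in electronic energy at ωB97M-V/def2-TZVP//B3LYP-D3(BJ)/def2-SVP in the gas phase. Adding the zero-point term brings a barrier that comes to 11.6 kcal/mol above the separated molecules, in electronic energy with zero-point energy at ωB97M-V/def2-TZVP//B3LYP-D3(BJ)/def2-SVP in the gas phase. Enthalpy comes next, with a barrier that comes to 11.1 kcal/mol above the separated molecules, in enthalpy at ωB97M-V/def2-TZVP//B3LYP-D3(BJ)/def2-SVP in the gas phase. The step from there to free energy yields a barrier that comes to 24.3 kcal/mol above the separated molecules, in free energy (harmonic, 1 atm) at ωB97M-V/def2-TZVP//B3LYP-D3(BJ)/def2-SVP in the gas phase.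

The treatment of low modes after Grimme gives each vibration an entropy between that of a harmonic oscillator and that of a free rotor, nearer the rotor the softer the vibration, while zero-point energy and enthalpy stay harmonic. With that treatment the calculation arrives at a barrier that comes to 25.0 kcal/mol above the separated molecules, in free energy (low modes after Grimme, 1 atm) at ωB97M-V/def2-TZVP//B3LYP-D3(BJ)/def2-SVP in the gas phase. The standard state is the remaining choice, and the harmonic treatment then brings a barrier that comes to 22.4 kcal/mol above the separated molecules, in free energy (harmonic, 1 M) at ωB97M-V/def2-TZVP//B3LYP-D3(BJ)/def2-SVP in the gas phase. The low-mode treatment at that standard state brings a barrier that comes to 23.2 kcal/mol above the separated molecules, in free energy (low modes after Grimme, 1 M) at ωB97M-V/def2-TZVP//B3LYP-D3(BJ)/def2-SVP in the gas phase.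

From where is the barrier counted? Up to this point the zero has been the separated molecules, and the complex of the two partners offers a second one, the minimum at the reactant end of the path. From that minimum, the electronic energy gives a barrier that comes to 17.3 kcal/mol above the complex of the two partners, in electronic energy at ωB97M-V/def2-TZVP//B3LYP-D3(BJ)/def2-SVP in the gas phase. The harmonic free energy from the same zero comes out as a barrier that comes to 19.2 kcal/mol above the complex of the two partners, in free energy (harmonic, 1 M) at ωB97M-V/def2-TZVP//B3LYP-D3(BJ)/def2-SVP in the gas phase.

How far apart do the two zeros lie? Counted from the complex of the two partners the barrier in electronic energy at B3LYP-D3(BJ)/def2-SVP in the gas phase is 9.1 kcal/mol higher than counted from the separated molecules. One caution: in a basis of this size each partner borrows the other's basis functions once the two are close, which lowers the complex and the transition state by a few kcal/mol against the separated molecules (basis-set superposition).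

Where does the step lead? The path has a reaction energy that comes to -8.4 kcal/mol between the minima at the two ends of the path, in electronic energy at B3LYP-D3(BJ)/def2-SVP in the gas phase. The step has a reaction energy that comes to -16.0 kcal/mol between the minima at the two ends of the path, in electronic energy at ωB97M-V/def2-TZVP//B3LYP-D3(BJ)/def2-SVP in the gas phase.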